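`c1ccc(/[CH:8]=[CH:4]/[CH2:9][O:7][CH:3]=[CH2:6])nc1`

Student: how close can one come to the transition state of this rearrangement by looking only at the two drawings?

Tutor: Let me take you through one attempt. The forecaster thought at once of a shift inside an array of six atoms, C6, C3, O7, C9, C4 and C8. Here is the reactant with its labels, `c1ccc(/[CH:8]=[CH:4]/[CH2:9][O:7][CH:3]=[CH2:6])nc1`, and here the product, `c1ccc([C@H:8]([CH2:6][CH:3]=[O:7])[CH:4]=[CH2:9])nc1`. Reading the drawings, O7-C9 breaks and C6-C8 forms. C3-O7 rises to a double bond and C9-C4 rises to a double bond. C6-C3 drops to a single bond, and C4-C8 drops to a single bond. The pyridyl ring stands on C8, at the end of the allyl part where the new bond is made.

From that placement the forecaster reasoned toward the barrier. It reasoned that the ring on C8 would steady whatever character develops there at the transition state, and that this should take something off the barrier. The forecaster assumed that the vinyl ether end, which carries no substituent, would give no help to the breaking of the carbon-oxygen bond. The forecaster also thought that the link between the alkene and the ring would be given up on the way, and that this should add some cost and push the transition state toward the product side. For the lengths, the breaking carbon-oxygen bond was expected to be stretched and the forming carbon-carbon bond to be long. The forecaster argued that a ring-bearing C8 could tolerate an open arrangement. Weighing the long forming bond against the shift toward the product side, the forecaster concluded that the transition state should be central.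

Now to what the calculation has. At the saddle point the reacting atoms form a ring of six atoms in a chair. The optimised structure has C6-C8 measuring 2.38 Å at the transition state, against C6-C8 measuring 1.54 Å at the product end of the path. On this carbon-carbon distance, the blind forecast of 2.25 Å for C6-C8 at the transition state is 0.13 Å shorter than the calculated value and counts as a hit. The ether bond starts with O7-C9 measuring 1.42 Å at the reactant end of the path, and the same chair shows O7-C9 measuring 1.98 Å at the transition state. The forecast of 1.92 Å for O7-C9 is 0.06 Å shorter than the calculated value and counts as a hit.

Next comes the height of the climb, and a convention is needed: barriers are counted from the reactant at its lowest located minimum; unless something else is named they are given in electronic energy, in the gas phase, at ωB97X-D/def2-SVP//B3LYP-D3(BJ)/def2-SVP. The rearrangement comes out with a barrier of 36.1 kcal/mol in electronic energy above the reactant at its lowest located minimum at ωB97X-D/def2-SVP//B3LYP-D3(BJ)/def2-SVP in the gas phase. For that energy, the blind forecast of 27.5 kcal/mol for the barrier in electronic energy above the reactant at its lowest located minimum at ωB97X-D/def2-SVP//B3LYP-D3(BJ)/def2-SVP in the gas phase lies 8.6 kcal/mol under the calculated value.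

What remains is how far the two bonds have come, and one note goes in front: bond orders are Wiberg bond orders in the IAO basis and charges are IAO charges, at B3LYP-D3(BJ)/def2-SVP. By that count, C6-C8 stands at 30% of its change in bond order at the transition state, and O7-C9 stands at 59% of its change in bond order. The two forming and breaking bonds have made 44% of their change in bond order on average. As to where on the path the saddle point lies, the blind forecast that the transition state would be central holds: the transition state is central.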